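At the reactant end of the path, before any bond has started to change, the molecule is `Br[C@@H:6]1[CH:5]=[CH:4][O:9]1`. What is joined to what in this structure? The ring has four atoms: C6, C5, C4 and O9. O9 is bonded to C4 on one side and to C6 on the other. C6 is bonded to C5, and C5 and C4 share the one double bond of the ring.

What does the ring carry? C6 is its saturated carbon. It bears a bromine and a hydrogen, and it is the one stereocentre of the molecule. C5 and C4 bear one hydrogen each, and O9 bears nothing beyond its two ring bonds. The bromine is the one substituent other than hydrogen.

Where does the path end? It ends at `Br/[CH:6]=[CH:5]\[CH:4]=[O:9]`, an open chain made of the same atoms. Bromine stands at one end of the chain, on C6, and the aldehyde group, made of C4 and O9, stands at the other. As drawn, the bromine and C4 lie on the same side of the double bond between C5 and C6.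

The step drawn here, read from left to right, is a four-electron ring opening of a 2H-oxete.

Which bonds change between these two structures? O9-C6 breaks, and it is the one bond lost. No new pair of atoms becomes bonded: the other three changes fall on bonds already present in the ring. O9-C4 rises to a double bond, and this carbon-oxygen link becomes the carbonyl group of the aldehyde. C5-C6 rises to a double bond. C4-C5 drops to a single bond.

What stands at the atoms of these bonds? The bromine sits directly on C6, an end of the breaking bond, and it stays there through the step. C6 also keeps its hydrogen, and it is a stereocentre in the reactant alone. C5 lies next to the bromine-bearing carbon and keeps its hydrogen. C4 keeps its hydrogen too, which becomes the aldehyde hydrogen of the product.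

A bond's progress is the share made of its change in Wiberg bond order from end to end of the path; the energies, electronic, in the gas phase, at B3LYP-D3(BJ)/def2-SVP, count from the minimum at the reactant end of the path. This step's barrier is 30.3 kcal/mol and its reaction energy -26.4 kcal/mol. The saddle point in numbers: O9-C6 2.05 Å (bond order 0.49).

At the saddle point the breaking bond has come 51% of its way; its class, 209 steps computed alike, has a median of 48%, with eight of ten from 45% to 57%: this step lies inside that span. These steps split at their median reaction energy, -27.6 kcal/mol: the more downhill half has its saddle points at a median of 48%, the other half at 50%: 2 points apart, the more downhill half the less far along, but step by step the tie is weak (a correlation of +0.23 between reaction energy and progress; under +0.50): in this class the two halves do not part clearly; this step is of the less downhill half. Its class beside two others computed alike, in the order of their median reaction energies; each gives that median and the median of how far the bonds have come at the saddle points: 120 steps of the kind a 1,3-dipolar cycloaddition of an azomethine imine to an alkene: -37.5 kcal/mol, 31%; this step's own class, 209 steps: -27.6 kcal/mol, 48%; 158 steps of the kind a loss of carbon monoxide from a furan-2,3-dione to an alpha-oxoketene: +18.8 kcal/mol, 69%. A next step of this step's class has 9 points to allow for around the class's median: eight of ten or more of its steps keep within that.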